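What sits on the reacting atoms, and how much can be taken from the drawing alone? The step is drawn as `C[C:8]1([CH2:6][NH2:3])CC1NN>>[NH2+:3]=[CH-:6].C[CH:8]1CC1NN`. The molecule holds a three-membered carbon ring. C8 is one of its atoms and carries two groups outside it: a methyl group and the aminomethyl group, whose carbon is C6 and whose nitrogen is N3. C6 bears H6, the hydrogen that moves. The ring neighbours of C8 are a methylene carbon and a carbon that carries a chain of two nitrogens. No ring bond stands among the bonds that change.

Which bonds do change? C8-C6 breaks, C6-H6 breaks, and C8-H6 forms. C6-N3 rises to a double bond. C6 and N3 leave as `[CH-:6]=[NH2+:3]`, drawn with a positive charge on N3 and a negative charge on C6. What remains is `C[CH:8]1CC1NN`, with the former H6 on C8. So H6 has to pass from C6 to C8, and C6 and C8 have to part. At the transition state, C6, H6 and C8 form a ring of three atoms, and C6-N3 lies outside it.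

What would one anticipate from the structures alone? The forecaster reasoned that the hydrogen must travel across the very bond that is breaking. It judged such a bridging transfer electronically unfavourable. With no catalysis, the barrier should be very high. The forecaster assumed a clearly endothermic step, so the transition state should lie late. The forecaster expected the hydrogen motion to lead, with C6-H6 stretching and C8-H6 forming first. C8-C6 should rupture only afterwards, in a second phase. That would give a path in two stages.

What has to be known, then: how high is the top, where does it lie among the bond changes, in what sequence do they run, and what shape has the path? Two conventions are needed for any answer. Unless something else is named, an energy here is an electronic energy at B3LYP-D3(BJ)/def2-SVP in the gas phase, and a barrier is counted from the minimum at the reactant end of the path. The bond orders are of Wiberg's kind, in the IAO basis.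

Where do the atoms stand on the way up? Look at H6 between C6 and C8, and at C8-C6. 26% into the stretch of the path in which the bonds change, the electronic energy at B3LYP-D3(BJ)/def2-SVP in the gas phase stands at 59.3 kcal/mol above the minimum at the reactant end of the path; C8-H6 is 2.06 Å long (bond order 0.02), C6-H6 is 1.09 Å long (0.93), C8-C6 is 2.32 Å long (0.63).

How high is the saddle point? The calculation finds a 73.9 kcal/mol barrier in electronic energy above the minimum at the reactant end of the path at B3LYP-D3(BJ)/def2-SVP in the gas phase. A second calculation brings an 81.5 kcal/mol barrier in electronic energy above the minimum at the reactant end of the path at ωB97M-V/def2-TZVP//B3LYP-D3(BJ)/def2-SVP in the gas phase. As for the height, the blind forecast of 85.0 kcal/mol for the barrier in electronic energy above the minimum at the reactant end of the path at B3LYP-D3(BJ)/def2-SVP in the gas phase was 11.1 kcal/mol too high.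

Where does that saddle point stand among the bond changes? The transition state comes at 40% of the stretch of the path in which the bonds change. And what does the molecule look like there? 40% into the stretch of the path in which the bonds change, the electronic energy at B3LYP-D3(BJ)/def2-SVP in the gas phase stands at 73.9 kcal/mol above the minimum at the reactant end of the path; C8-H6 is 1.49 Å long (bond order 0.27), C6-H6 is 1.20 Å long (0.67), C8-C6 is 2.40 Å long (0.45). The blind forecast that the transition state would be late does not hold: judged by how far the bond changes have come, the transition state is early.

Do the bonds move together or one after the other? Two things must be read to decide that: the midpoint of each bond, and how the bonds compare at the saddle point. C8-C6 is half changed at 39% of the stretch of the path in which the bonds change. C6-H6 is half changed at 45% of that stretch, and C8-H6 is half changed at 45% of that stretch. C8-C6 is further along than C8-H6 at the transition state, and at the transition state, C8-C6 is further along than C6-H6. The blind forecast that C6-H6 would change before C8-C6 along the path has the numbers leaning against it: they put C8-C6 ahead, though not by enough on every measure for a firm call.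

One more check concerns the shape of the path: the forecast that the path would run in two stages does not hold: the path has a single stage.

That leaves the far side of the saddle point. What is left of the old bonds close to the end of the stretch? Look once more at H6 and at the gap between C8 and C6. 99% into the stretch of the path in which the bonds change, the electronic energy at B3LYP-D3(BJ)/def2-SVP in the gas phase stands at 53.8 kcal/mol above the minimum at the reactant end of the path; C8-H6 is 1.10 Å long (bond order 0.88), C6-H6 is 2.01 Å long (0.06), C8-C6 is 3.05 Å long (0.04). At 99% of that stretch the path is not yet at its end: the energy there lies 6.3 kcal/mol above the minimum at the product end of the path. For the step, the calculation gives a reaction energy in electronic energy between the minima at the two ends of the path at B3LYP-D3(BJ)/def2-SVP in the gas phase that comes to 47.5 kcal/mol.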